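Notes to self on this step. The forecaster could see the structures, the bonds that change, the level and the medium, and it saw no number of the calculation. The reaction as drawn: `Fc1ccc([C:7]#[N+:3][CH2-:5])cc1.CS[C:4]#[CH:8]>>CS[C:4]1=[CH:8][C:7](c2ccc(F)cc2)=[N:3][CH2:5]1`. As drawn, from left to right, this step is a 1,3-dipolar cycloaddition of a nitrile ylide to an alkyne. Partner A is `[CH2-:5][N+:3]#[C:7]c1ccc(F)cc1`, which bears N3, C5 and C7, and partner B is `[CH:8]#[C:4]SC`, which bears C4 and C8.

Reading the drawing: in partner A, N3 stands between C5 and C7, with a formal plus on N3 and a formal minus on C5. C7 carries the fluorophenyl ring. In partner B, C4 carries the methylthio group and C8 is the terminal carbon. Two bonds form, C7-C8 and C5-C4, and no bond breaks. C8-C4 and C7-N3 each drop to a double bond. The drawn product holds a five-membered ring with one nitrogen in it.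

The forecaster argued that the methylthio group would donate lone-pair density into the alkyne. That should make C8 the electron-rich end. C8 should then reach for the electron-poor C7, and the forecaster expected C7-C8 to be the more advanced bond. The forecaster judged C5-C4 to be the mismatched pairing, and it expected that bond to stay long. The forecaster thought the orbital match less than ideal, and it reasoned that this would raise the barrier above that of a well-matched partner. Bringing two molecules together should cost entropy, and the forecaster expected the free-energy barrier to sit above the electronic one. The forecaster judged the dipole very reactive and the addition strongly exothermic; it concluded that the transition state would be early. The forecaster guessed a value for the barrier and a distance for each forming bond.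

Now the calculation. On its conventions, energies are given in free energy (low modes after Grimme, 1 atm) at ωB97M-V/def2-TZVP//B3LYP-D3(BJ)/def2-SVP in the gas phase and a barrier is counted from the separated molecules, unless something else is named. For the drawn step as a whole, the calculation gives a reaction energy of -79.4 kcal/mol at ωB97M-V/def2-TZVP//B3LYP-D3(BJ)/def2-SVP in the gas phase, in free energy (low modes after Grimme, 1 atm), between the separate, relaxed molecules of the two sides.

On to the saddle point. The electronic figure is a 2.3 kcal/mol barrier at B3LYP-D3(BJ)/def2-SVP in the gas phase, in electronic energy, above the separated molecules. The figure to remember is the free-energy one, an 18.8 kcal/mol barrier at ωB97M-V/def2-TZVP//B3LYP-D3(BJ)/def2-SVP in the gas phase, in free energy (low modes after Grimme, 1 atm), above the separated molecules. The blind forecast of 22.0 kcal/mol for the barrier in free energy (low modes after Grimme, 1 atm) above the separated molecules at ωB97M-V/def2-TZVP//B3LYP-D3(BJ)/def2-SVP in the gas phase was 3.2 kcal/mol too high.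

Next, what the partners cost at the saddle point. The electronic distortion energy of partner A at B3LYP-D3(BJ)/def2-SVP in the gas phase, 7.5 kcal/mol, is larger than that of partner B, 5.4 kcal/mol. Set beside that stands an electronic interaction energy of -10.7 kcal/mol between the two distorted partners at the transition state at B3LYP-D3(BJ)/def2-SVP in the gas phase.

Then the geometry. The optimised structure has C7-C8 at 2.39 Å at the transition state, against C7-C8 at 1.47 Å at the product end of the path. The blind forecast of 2.15 Å for C7-C8 at the transition state was 0.24 Å too short. The second new bond shows C5-C4 at 2.65 Å, against C5-C4 at 1.51 Å at the product end of the path. The blind forecast of 2.55 Å for C5-C4 at the transition state was 0.10 Å too short, which counts as a hit.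

Now the shape of the path, and on the numbers that come with it, bond orders are Wiberg bond orders in the IAO basis and charges are IAO charges, at B3LYP-D3(BJ)/def2-SVP. Along the path the bonds change in one stage, and along the path C7-C8 and C5-C4 change together. The saddle point has a C7-C8 bond order of 0.22 at the transition state and a C5-C4 bond order of 0.16. C7-C8 has covered 19% of the way to its product bond order, and C5-C4 has covered 15% of the way to its product bond order. On average the two forming bonds stand at 17% of their change in bond order. The blind forecast that the transition state would be early holds: the transition state is early.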